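`N#CC[C@H:1]1[CH2:3][CH2:9][C:7]1=O`

Which bonds among C1, C3, C7 and C9 have to be broken and made in `N#CC[C@H:1]1[CH2:3][CH2:9][C:7]1=O>>N#CC[CH:1]=[C:7]=O.[CH2:3]=[CH2:9]`, and what is each molecule on the two sides?

As drawn, from left to right, this step is a [2+2] cycloreversion of a cyclobutanone to a ketene and an alkene.

Two bonds break, C1-C3 and C9-C7, and both belong to the four-membered ring of the reactant `N#CC[C@H:1]1[CH2:3][CH2:9][C:7]1=O`. No pair of atoms is newly joined on the product side. C1-C7 rises to a double bond, and C3-C9 rises to a double bond. The reactant is a cyclobutanone in which C7 is the carbonyl carbon. C1 is a stereocentre bearing a cyanomethyl group and one hydrogen, while C3 and C9 are unsubstituted methylene carbons. Two molecules stand on the product side. The ketene `N#CC[CH:1]=[C:7]=O` contains C1 and C7, and its C7 carries two double bonds, one to C1 and one to the oxygen. The cyanomethyl group stays on C1, which is no stereocentre in the ketene. The second product is ethene, `[CH2:3]=[CH2:9]`, made up of C3 and C9 as two methylene ends.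

Throughout this class one molecule becomes two; the level is B3LYP-D3(BJ)/def2-SVP in the gas phase, for geometries and harmonic frequencies too; both reaction energies are differences between the separate, relaxed molecules of the two sides, product side less reactant side. The electronic reaction energy of this step, 33.0 kcal/mol, becomes 28.4 kcal/mol with zero-point energy: the correction amounts to -4.6 kcal/mol. The correction is a change in zero-point energy, the energy that every vibration keeps even at absolute zero: two molecules made from one have fewer vibrations together than the one had. Class aside, over 8,144 computed steps in which one molecule becomes two, none larger than 24 non-hydrogen atoms, the median of the corrections is -3.8 kcal/mol and four in five fall between -5.0 kcal/mol and -2.4 kcal/mol; where no class is known, take 3.8 kcal/mol off the electronic reaction energy and keep a margin of 1.4 kcal/mol. Within the class, over 53 counted steps, the correction has its median at -4.6 kcal/mol; -5.0 kcal/mol to -4.4 kcal/mol holds four of five; the step told here stands inside that range. The finer rule puts the reaction energy with zero-point energy of a further step of the class at its electronic reaction energy less 4.6 kcal/mol, margin 0.4 kcal/mol, as far as that range reaches from the median; it is the correction's spread that the margin measures: how accurate the reaction energy is at this level is another matter. The coarser rule, worked on this step, gives 29.2 kcal/mol where the calculation has 28.4 kcal/mol: 0.8 kcal/mol apart, inside the coarser rule's margin of 1.4 kcal/mol. The class's rule on this step: 33.0 kcal/mol less 4.6 kcal/mol gives 28.4 kcal/mol, which is the computed value to the tenth; the nearer estimate is the class's.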